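`C[B:1](C)[C@H:9]1[CH:8]=[CH:6][CH:5]=[C:7]1c1ccncc1>>C[B:1](C)[C@@H:8]1[CH:9]=[C:7](c2ccncc2)[CH:5]=[CH:6]1`

`C[B:1](C)[C@H:9]1[CH:8]=[CH:6][CH:5]=[C:7]1Br>>C[B:1](C)[C@@H:8]1[CH:9]=[C:7](Br)[CH:5]=[CH:6]1`

Taken from left to right as drawn, the one reaction is a [1,5]-sigmatropic shift of a boryl group around a cyclopentadiene ring and so is the other.

One change separates the two structures: the group on C7, a 4-pyridyl group in the 4-pyridyl member and a bromine atom in the bromo member. The rest of these notes on the drawing goes for both members. On the left-hand side stands a five-membered carbon ring, running C9, C8, C6, C5, C7 and back to C9. C9 is its saturated carbon, carrying a hydrogen and the boron atom B1, which has two methyl groups. On the right-hand side stands an isomer whose saturated ring carbon is C8, the ring neighbour of C9, carrying a hydrogen and B1. New on the right-hand side is the bond B1-C8. Gone from the left-hand side is B1-C9. C9-C7 rises to a double bond, and so does C6-C5. C8-C6 drops to a single bond, and so does C5-C7. The changed group sits on C7 on both sides, and C7 is itself an atom whose bonds change, as an end of C9-C7 and of C5-C7. On the left-hand side, C7 is bonded directly to the boron-bearing carbon C9. On the right-hand side, C9 stands between C7 and the boron-bearing carbon C8.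

Neither kind of energy has structures of its own: structures and harmonic frequencies are those of B3LYP-D3(BJ)/def2-SVP; only the kind of energy changes; level and medium stay B3LYP-D3(BJ)/def2-SVP and the gas phase; which member has the lower, that is the more negative, reaction energy is said only for differences above 1.0 kcal/mol; right-hand side less left-hand side, taken between the reactant and the product, each at its lowest located minimum: that is either member's reaction energy; in the zero-point-corrected energy each molecule's electronic energy is raised by the zero-point energy of its harmonic vibrations.

Taken in electronic energy, the reaction energy is 2.7 kcal/mol in the 4-pyridyl member's case and 1.3 kcal/mol in the bromo member's; the two differ by 1.4 kcal/mol, with the bromo member the lower.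

In the zero-point-corrected energy the reaction energy of the 4-pyridyl member is 2.6 kcal/mol and that of the bromo member 1.2 kcal/mol, so that the bromo member lies 1.4 kcal/mol lower.

Subtracting the 4-pyridyl member's reaction energy from the bromo member's gives the energy of a formal exchange: the bromo member's reaction forwards, the 4-pyridyl member's backwards.

The step from electronic energy to the zero-point-corrected energy changes the reaction energy of the 4-pyridyl member by -0.1 kcal/mol and that of the bromo member by -0.1 kcal/mol: the difference stays at -1.4 kcal/mol, the same to the tenth.

For this class the count runs over 65 pairs, which draw on 50 reactions: the median shift of a reaction energy is 0.1 kcal/mol in size, the median change of a difference 0.1 kcal/mol; eight in ten differences change by 0.3 kcal/mol or less; of 47 pairs with a lower member in electronic energy, that member is still the lower in the zero-point-corrected energy in 47, the other one in none, and the call is too close in none; this pair was itself counted.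

Looking ahead to the next pair of this class, the difference in electronic energy is kept as the estimate in the zero-point-corrected energy, with 0.3 kcal/mol either way covering eight cases out of ten; in 47 of the 47 ranked pairs the lower member stays the same; for a single reaction energy the median shift, 0.1 kcal/mol, is not above the 0.1 kcal/mol by which a difference changes; what is measured is the change of the kind of energy, not the error of the harmonic treatment.

In this pair the difference is the same to the tenth at both settings, within the rule's 0.3 kcal/mol; and the bromo member keeps the lower reaction energy from electronic energy to the zero-point-corrected energy.

How often such an estimate holds was counted on some computed cases of the class; for further cases it may hold less often.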